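`Fc1ccc([C@H:3]2[CH:1]=[CH:8][S:7]2)cc1>>Fc1ccc(/[CH:3]=[CH:1]/[CH:8]=[S:7])cc1`

`Fc1cccc([C@@H:3]2[CH:1]=[CH:8][S:7]2)c1>>Fc1cccc(/[CH:3]=[CH:1]/[CH:8]=[S:7])c1`

Read from left to right, both reactions drawn here are of one class: each is a four-electron ring opening of a 2H-thiete.

The single change in connectivity between the two structures is the place of the fluorine atom on the phenyl ring: para to the ring carbon bonded to C3 in the 4-fluorophenyl member, meta to that carbon in the 3-fluorophenyl member. The fluorine atom stands on neither a reacting atom nor a neighbour of one: the neighbour of C3 is the ring carbon that carries the side chain, and the fluorine-bearing carbon lies further off in the same ring. The rest of the drawing is common to both members, except that the reactants are drawn with opposite configurations at C3, which has no bearing on the barriers. Each reactant holds a four-membered ring of C3, C1, C8 and S7, with a double bond between C1 and C8; C3 is the saturated ring carbon and bears one hydrogen and the fluorophenyl group. In both reactions S7-C3 breaks and the ring opens. C1-C3 rises to a double bond, S7-C8 rises to a double bond, and C8-C1 drops to a single bond. Each product is an open-chain thioaldehyde, with S7 at one end, the fluorophenyl group at the other, and that group trans to C8 as drawn.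

The geometries come from B3LYP-D3(BJ)/def2-SVP for both levels; for either member a barrier is the height above the reactant at its lowest located minimum; gaps of 1.0 kcal/mol or less are left uncalled; every barrier below is an electronic energy in the gas phase.

The 4-fluorophenyl member comes to a barrier of 14.0 kcal/mol at B3LYP-D3(BJ)/def2-SVP, the 3-fluorophenyl member to one of 15.1 kcal/mol; the 4-fluorophenyl member's is the lower by 1.1 kcal/mol.

At B3LYP-D3(BJ)/def2-TZVP one finds a barrier of 13.7 kcal/mol for the 4-fluorophenyl member and of 14.9 kcal/mol for the 3-fluorophenyl member: the two lie 1.2 kcal/mol apart, and the 4-fluorophenyl member has the lower barrier.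

Going from B3LYP-D3(BJ)/def2-SVP to B3LYP-D3(BJ)/def2-TZVP, the barrier of the 4-fluorophenyl member moves by -0.3 kcal/mol, that of the 3-fluorophenyl member by -0.2 kcal/mol: the gap (the 3-fluorophenyl member's barrier less the 4-fluorophenyl member's) goes from +1.1 kcal/mol to +1.2 kcal/mol and so moves by 0.1 kcal/mol.

With 114 pairs of 91 reactions of this class counted, a single barrier moves by a median of 0.2 kcal/mol, the gap of a pair by a median of 0.3 kcal/mol, signs left aside; eight of ten gaps stay within 0.6 kcal/mol; counted over the 72 pairs whose gap is called at B3LYP-D3(BJ)/def2-SVP: the same order at B3LYP-D3(BJ)/def2-TZVP in 66, the other order in none, too close to call in 6; the count takes in this pair too.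

With a further pair of the class in view, the gap at B3LYP-D3(BJ)/def2-SVP carries over to B3LYP-D3(BJ)/def2-TZVP as it is, within 0.6 kcal/mol in eight cases of ten; a barrier's own median move, 0.2 kcal/mol, does not exceed a gap's 0.3 kcal/mol; these numbers leave aside how near either level comes to the truth.

Worked on this pair: a move of 0.1 kcal/mol, within the allowance of 0.6 kcal/mol; and the order stands: the lower barrier is the 4-fluorophenyl member's at B3LYP-D3(BJ)/def2-SVP and at B3LYP-D3(BJ)/def2-TZVP.

How often such an estimate holds was counted on some computed cases of the class; for further cases it may hold less often.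

Outside that comparison, on the same geometries, the more reliable ωB97M-V/def2-TZVP gives barriers of 21.6 kcal/mol for the 4-fluorophenyl member and 22.8 kcal/mol for the 3-fluorophenyl member.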